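On seeing the structures, the forecaster thought of a shift of the cyano group from carbon to nitrogen over one intervening atom. The reactant `C/[C:8](=[N:5]\O)[CH:9](C)[C:2]#N` holds the cyano carbon C2 on C9, next to the oxime carbon C8, which is doubly bonded to N5; N5 bears the hydroxyl group. In the product `C/[C:8]([N:5](O)[C:2]#N)=[CH:9]/C` the cyano carbon sits on N5, and the double bond is drawn between C8 and C9. Read off the drawings, N5-C2 forms and C9-C2 breaks, while C9-C8 rises to a double bond and C8-N5 drops to a single bond. The four reacting atoms C2, C9, C8 and N5 make up a four-membered ring at the saddle point.

The forecaster pictured C2 bridging the two termini over C8, and it thought that the migrating carbon would be bound to both only at long range. The forecaster argued that the cyano group should migrate well, since its carbon could carry some negative charge while the partial bonds are long. It reasoned that the lone pair on the oxime nitrogen could serve as a nucleophile toward that carbon. Against this, the forecaster judged that a strong carbon-carbon single bond would have to be given up before the new bond to nitrogen could repay it. A cramped bridging arrangement was expected to add to the cost, so the forecaster expected a high barrier. The forecaster assumed that the two sides would differ only slightly in energy, so the transition state should stand in the middle. Both partial bonds were expected to be long and alike, with the breaking bond expected to be somewhat the longer of the two.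

What the calculation finds begins with the geometry. The saddle point shows N5-C2 at 1.47 Å and C9-C2 at 1.97 Å at the transition state. A convention is needed for what comes next: charges are IAO charges and bond orders are Wiberg bond orders in the IAO basis, at B3LYP-D3(BJ)/def2-SVP on the data set's geometries. For the forming and the breaking bond the calculation gives a bond order of 0.90 for N5-C2 at the transition state and a bond order of 0.44 for C9-C2. The two bonds of the skeleton have a bond order of 1.22 for C9-C8 and a bond order of 1.43 for C8-N5. On how far each has come: N5-C2 has made 84% of its change in bond order, and C9-C2 has made 59% of its change in bond order. The charges that the calculation gives are a charge of 0.12 e on C2, a charge of -0.23 e on C9 and a charge of 0.07 e on N5. The guess of some negative charge on the cyano carbon does not hold by this measure, as C2 is positive.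

The energies need their convention as well: what follows is electronic energy at B3LYP-D3/TZVP in the gas phase wherever nothing else is named, with each barrier counted from the reactant as the data set optimised it on its own. The RGD1 data set gives the energies, at B3LYP-D3/TZVP; ours, on the set's geometries, are the bond orders and charges, at B3LYP-D3(BJ)/def2-SVP; the set assigned the saddle point to this reaction with a trained classifier, and it reports no path followed from it at a DFT level. For the forward direction the calculation gives a barrier of 73.4 kcal/mol in electronic energy at B3LYP-D3/TZVP in the gas phase (above the reactant as the data set optimised it on its own). Between the two sides it gives a 24.6 kcal/mol reaction energy in electronic energy at B3LYP-D3/TZVP in the gas phase (between the molecules of the two sides, each as the data set optimised it on its own). At this level the calculation puts the two sides further apart in energy than the forecaster assumed. For the way back it gives a 48.8 kcal/mol reverse barrier in electronic energy at B3LYP-D3/TZVP in the gas phase (above the product as the data set optimised it on its own).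

The verdicts can now be set down item by item. On the forming bond: the blind forecast of 2.05 Å for N5-C2 at the transition state came out 0.58 Å too long. On the breaking bond: the forecast of 2.15 Å for C9-C2 came out 0.18 Å too long. On the position of the saddle point: the blind forecast that the transition state would be central does not hold: this is a late transition state. On the height of the barrier: the blind forecast of 46.0 kcal/mol for the barrier in electronic energy at B3LYP-D3/TZVP in the gas phase (above the reactant as the data set optimised it on its own) came out 27.4 kcal/mol too low.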